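`[CH:8]#[N+:5][NH-:9].C1CC[C:3](=[O:4])C1`

Which bonds have to be made and broken among C8, O4, N9 and C3 in `[CH:8]#[N+:5][NH-:9].C1CC[C:3](=[O:4])C1>>C1CC[C:3]2(C1)[NH:9][N:5]=[CH:8][O:4]2`?

As drawn, from left to right, this step is a 1,3-dipolar cycloaddition of a nitrile imine to a carbonyl group.

C8-O4 forms and N9-C3 forms, and both are new on the product side. O4-C3 drops to a single bond, and it stays in place as that single bond. C8-N5 is drawn triple on the left and double on the right.

What are the two molecules on the left? The first is the parent nitrile imine, with a positive formal charge on N5 and a negative one on N9. The second is cyclopentanone, whose carbonyl group consists of C3 and O4.

What sits at the atoms that gain a new bond? One hydrogen stands on C8 and one on N9, and C3 is a member of the carbocycle.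

What is the molecule on the right? It is a single neutral molecule with a new five-membered ring made up of C3, N9, N5, C8 and O4. C3 is a spiro centre, shared between this ring and the carbocycle.

Throughout this class two molecules become one; a single level serves throughout, B3LYP-D3(BJ)/def2-SVP in the gas phase, for geometries and harmonic frequencies too; both reaction energies are differences between the separate, relaxed molecules of the two sides, product side less reactant side.

For this step the calculation gives a reaction energy of -47.3 kcal/mol in electronic energy and of -41.4 kcal/mol with zero-point energy: its correction is +5.9 kcal/mol.

The correction is a change in zero-point energy, the energy that every vibration keeps even at absolute zero: two molecules end as one, so free motion has turned into further vibrations, and the product side holds more zero-point energy.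

Class aside, over 22,029 computed steps in which two molecules become one, none larger than 28 non-hydrogen atoms, the corrections centre on a median of +4.5 kcal/mol, with four in five between +3.4 kcal/mol and +5.6 kcal/mol; so a step of no known class is estimated by its electronic reaction energy plus 4.5 kcal/mol, with 1.1 kcal/mol as the margin. That margin comes from the classes counted, most of them cycloadditions, and holds less often outside them.

The 67 steps counted for this class have their median correction at +5.2 kcal/mol, and four in five of the corrections lie between +4.2 kcal/mol and +6.3 kcal/mol; this step lies inside that range.

To estimate the reaction energy with zero-point energy of a further step of this class, add 5.2 kcal/mol to its electronic reaction energy and allow 1.1 kcal/mol, that range's farthest reach from its median; the margins told here describe the correction's spread, not the reaction energy's accuracy.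

For this step the count of molecules alone leads to -42.8 kcal/mol, the calculation to -41.4 kcal/mol: a gap of 1.4 kcal/mol, outside the count's margin of 1.1 kcal/mol.

By the class's rule the estimate is -47.3 kcal/mol plus 5.2 kcal/mol, or -42.1 kcal/mol: a gap of 0.7 kcal/mol to the computed -41.4 kcal/mol, inside that rule's margin of 1.1 kcal/mol; the nearer estimate is the class's.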